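`CC[n:8]1[n:7][c:3](-c2ccc(C(=O)OC)cc2)[o:2][c:5]1=O`

What sits on the reacting atoms? An ethyl group is attached to N8, and C3 carries a phenyl ring with a methyl ester in the para position. C5 bears an exocyclic carbonyl oxygen, while N7 and O2 carry no substituent. These five atoms, N8, N7, C3, O2 and C5, make up the ring. The reaction as drawn is `CC[n:8]1[n:7][c:3](-c2ccc(C(=O)OC)cc2)[o:2][c:5]1=O>>CC[N-:8][N+:7]#[C:3]c1ccc(C(=O)OC)cc1.O=[C:5]=[O:2]`.

Which bonds go? C3-O2 breaks and N8-C5 breaks, so the ring opens at two places. On the product side, C3 and N7 are drawn with a triple bond, N8 carries a negative formal charge and N7 a positive one. C5 and O2 are now part of carbon dioxide. The step drawn here, read from left to right, is a loss of carbon dioxide from a 1,3,4-oxadiazol-2(3H)-one to a nitrile imine.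

What might one foresee from the structures alone? The forecaster reasoned that both ring bonds would go in one roughly synchronous motion. Much bonding should be lost at the saddle point, while the triple bond and the bonds of carbon dioxide should be only partly formed. It reasoned that the ester on the aryl ring would lower the barrier slightly. For the end of the path, the forecaster reasoned that carbon dioxide would be a very stable fragment, but that the nitrile imine would be a high-energy dipole and that the delocalized ring would be lost. The forecaster judged that the step would be uphill, and it argued that conjugation with the aryl group would hold the cost down.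

How high is the barrier in the calculation? What follows is electronic energy at ωB97M-V/def2-TZVP on geometries from B3LYP-D3(BJ)/def2-SVP in the gas phase wherever nothing else is named, with each barrier counted from the reactant at its lowest located minimum. The calculation finds a 61.4 kcal/mol barrier in electronic energy above the reactant at its lowest located minimum at ωB97M-V/def2-TZVP//B3LYP-D3(BJ)/def2-SVP in the gas phase. The blind forecast of 40.0 kcal/mol for the barrier in electronic energy above the reactant at its lowest located minimum at ωB97M-V/def2-TZVP//B3LYP-D3(BJ)/def2-SVP in the gas phase was 21.4 kcal/mol too low.

How much does that number move when only the method changes? With the saddle point and the minima on both sides kept as optimised at B3LYP-D3(BJ)/def2-SVP, the barrier in electronic energy above the reactant at its lowest located minimum in the gas phase comes to 55.0 kcal/mol at B3LYP-D3(BJ)/def2-SVP, 55.7 kcal/mol at B3LYP/6-31G(d), 59.7 kcal/mol at PBE0-D3(BJ)/def2-TZVP, 60.2 kcal/mol at ωB97X-D/def2-TZVP and 61.4 kcal/mol at ωB97M-V/def2-TZVP. Each of the other values can now be set against the one from the geometry's own method. Going from B3LYP-D3(BJ)/def2-SVP to B3LYP/6-31G(d)//B3LYP-D3(BJ)/def2-SVP, in electronic energy in the gas phase, moves the barrier, counted from the reactant at its lowest located minimum, by 0.7 kcal/mol, which counts as about the same. Then going from B3LYP-D3(BJ)/def2-SVP to PBE0-D3(BJ)/def2-TZVP//B3LYP-D3(BJ)/def2-SVP, in electronic energy in the gas phase, raises the barrier, counted from the reactant at its lowest located minimum, by 4.7 kcal/mol. And going from B3LYP-D3(BJ)/def2-SVP to ωB97X-D/def2-TZVP//B3LYP-D3(BJ)/def2-SVP, in electronic energy in the gas phase, raises the barrier, counted from the reactant at its lowest located minimum, by 5.2 kcal/mol.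

Where does the step lead? The path ends with a reaction energy in electronic energy between the minima at the two ends of the path at ωB97M-V/def2-TZVP//B3LYP-D3(BJ)/def2-SVP in the gas phase that comes to 48.9 kcal/mol. Its geometry's own method gives a reaction energy in electronic energy between the minima at the two ends of the path at B3LYP-D3(BJ)/def2-SVP in the gas phase that comes to 42.5 kcal/mol. The two sides also have a reaction energy in electronic energy between the separate, relaxed molecules of the two sides at ωB97M-V/def2-TZVP//B3LYP-D3(BJ)/def2-SVP in the gas phase that comes to 54.8 kcal/mol. The blind forecast of 20.0 kcal/mol for the reaction energy in electronic energy between the separate, relaxed molecules of the two sides at ωB97M-V/def2-TZVP//B3LYP-D3(BJ)/def2-SVP in the gas phase was 34.8 kcal/mol too low.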